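`[H]/N=[C:1](\[CH:7]=O)[C:3](N)=O`

Two bonds have to break and one has to form. C7-H7 breaks, C3-C1 breaks, and C3-H7 forms. In the reactant `[H]/N=[C:1](\[CH:7]=O)[C:3](N)=O` the imine carbon C1 carries two carbonyl groups: the aldehyde carbon C7, which holds H7, and the amide carbon C3, which holds the amino group. The two carbonyl carbons are linked only through C1. H7 leaves the aldehyde carbon and ends on the amide carbon, while the amide carbon gives up its link to C1. The amide fragment departs with H7 as `N[CH:3]=O`. What remains is a chain of nitrogen, C1, C7 and oxygen, drawn with double bonds throughout, `N=[C:1]=[C:7]=O`. In the drawn structures C1-C7 rises to a double bond. One molecule thus becomes two in the same step.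

At the saddle point the reacting atoms C1, C7, H7 and C3 form a ring of four atoms. The saddle point and the minima on both sides of it were optimised at B3LYP-D3(BJ)/def2-SVP in the gas phase. Every other level named below is a single point on those structures.

Three questions are open. How high is the barrier of this hydrogen shift with its fragmentation? What does each of the other levels give for it? Where do the two fragments lie in energy against the reactant?

One convention comes before the energies: unless something else is named, an energy here is an electronic energy at B3LYP-D3(BJ)/def2-SVP in the gas phase, and a barrier is counted from the minimum at the reactant end of the path. For the climb to the saddle point, keeping the structures of the saddle point and of the minima on both sides as B3LYP-D3(BJ)/def2-SVP gave them, the barrier in electronic energy above the minimum at the reactant end of the path in the gas phase is 86.1 kcal/mol at B3LYP-D3(BJ)/def2-SVP, 86.1 kcal/mol at B3LYP/def2-SVP, 93.0 kcal/mol at M06-2X/def2-TZVP and 92.8 kcal/mol at ωB97M-V/def2-TZVP.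

The reaction energies are taken next, in the same order of levels. At the geometry's own level the fragmentation has a reaction energy of 56.2 kcal/mol in electronic energy between the minima at the two ends of the path at B3LYP-D3(BJ)/def2-SVP in the gas phase. With the dispersion term left out, the computed value is a reaction energy of 53.6 kcal/mol in electronic energy between the minima at the two ends of the path at B3LYP/def2-SVP//B3LYP-D3(BJ)/def2-SVP in the gas phase. The third level yields a reaction energy of 57.8 kcal/mol in electronic energy between the minima at the two ends of the path at M06-2X/def2-TZVP//B3LYP-D3(BJ)/def2-SVP in the gas phase. The fourth level yields a reaction energy of 57.8 kcal/mol in electronic energy between the minima at the two ends of the path at ωB97M-V/def2-TZVP//B3LYP-D3(BJ)/def2-SVP in the gas phase.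

The shifts of the barrier against the geometry's own level remain. On the dispersion term, at B3LYP-D3(BJ)/def2-SVP, in electronic energy, the D3(BJ) dispersion term moves the barrier, counted from the minimum at the reactant end of the path, by 0.0 kcal/mol, which counts as about the same. As for the third level, going from B3LYP-D3(BJ)/def2-SVP to M06-2X/def2-TZVP//B3LYP-D3(BJ)/def2-SVP, in electronic energy in the gas phase, raises the barrier, counted from the minimum at the reactant end of the path, by 6.9 kcal/mol. As for the fourth level, going from B3LYP-D3(BJ)/def2-SVP to ωB97M-V/def2-TZVP//B3LYP-D3(BJ)/def2-SVP, in electronic energy in the gas phase, raises the barrier, counted from the minimum at the reactant end of the path, by 6.7 kcal/mol.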